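I start at the reactant end, where nothing has changed yet. I have two molecules. One is `C[Si](C)(C)[CH:4]=[N+:1]=[N-:3]`, a diazo compound with a trimethylsilyl group on C4. In it C4 is doubly bonded to N1, and N1 is doubly bonded to the terminal N3. N1 carries the formal positive charge, N3 the negative one. The other molecule is `C/[CH:8]=[CH:5]/C=O`. Its double bond runs between C8 and C5. C8 bears the methyl group. C5 bears the aldehyde group.

Now the product, `C[Si](C)(C)[C@@H:4]1[N:1]=[N:3][C@@H:5](C=O)[C@@H:8]1C`. It is a ring of five atoms: C4, N1, N3, C5, C8. I read the connections one by one. C4 is now joined to C8. N3 is now joined to C5. So two bonds form, C4-C8 and N3-C5. What else do the drawings show? C4-N1 drops to a single bond. C8-C5 drops to a single bond. The formal charges on the two nitrogens are gone. The silyl group stays on C4, the methyl on C8, the aldehyde on C5.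

That is the bookkeeping. Now my questions. Where do the four atoms of the two new bonds stand at the start of the stretch in which the bonds change? Do the two new bonds grow side by side, or one after the other? How high is the top of the path? And where do the atoms stand at the far end?

I need conventions before any number. For the energies, the level is B3LYP-D3(BJ)/def2-SVP in the gas phase and the energies are given in electronic energy, unless something else is named; a barrier is counted from the complex of the two partners. For the bonds, by bond order is meant the Wiberg bond order in the IAO basis.

I go to the start of the stretch and look at the two gaps, carbon to carbon and nitrogen to carbon. In the calculation, 2% into the stretch of the path in which the bonds change, the electronic energy at B3LYP-D3(BJ)/def2-SVP in the gas phase stands at 7.8 kcal/mol above the complex of the two partners; C4-C8 is 2.60 Å long (bond order 0.09), N3-C5 is 2.80 Å long (0.03).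

Next I want the sequence of the two new bonds. The diazo carbon reaches for the methyl-bearing carbon. The terminal nitrogen reaches for the carbon next to the aldehyde group. Which of the two contacts turns into a bond first? As for the sequence, along the path C4-C8 changes before N3-C5.

Then the top. The reacting atoms form a ring of five atoms at the transition state, and the aldehyde's carbonyl group is s-cis to the reacting C8-C5 double bond. How high does it stand? The path's own summit comes out as a 17.2 kcal/mol barrier in electronic energy above the complex of the two partners at B3LYP-D3(BJ)/def2-SVP in the gas phase. A second energy on the same geometry puts beside it a 19.5 kcal/mol barrier in electronic energy above the complex of the two partners at ωB97M-V/def2-TZVP//B3LYP-D3(BJ)/def2-SVP in the gas phase.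

Now I walk on to the product end. I look at the same two bonds again, and at the energy against the complex. Computed there, 98% into the stretch of the path in which the bonds change, the electronic energy at B3LYP-D3(BJ)/def2-SVP in the gas phase stands at 9.2 kcal/mol below the complex of the two partners; C4-C8 is 1.57 Å long (bond order 0.96), N3-C5 is 1.65 Å long (0.85).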